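`FC(F)(F)[C:6]#[N+:5][O-:7].COC[C:4]#[CH:2]>>COC[c:4]1[c:6](C(F)(F)F)[n:5][o:7][cH:2]1`

`FC(F)(F)[C:6]#[N+:5][O-:7].COB(OC)[C:4]#[CH:2]>>COB(OC)[c:4]1[c:6](C(F)(F)F)[n:5][o:7][cH:2]1`

As drawn, from left to right, either reaction is a 1,3-dipolar cycloaddition of a nitrile oxide to an alkyne.

Both reactions start from the same nitrile oxide, whose carbon C6 carries a trifluoromethyl group and is triply bonded to N5, with the formal positive charge on N5 and the formal negative charge on O7. Its partner in each case is a terminal alkyne, with hydrogen on C2 and the varied group on C4. Two bonds form in both reactions, C6-C4 and O7-C2, and none breaks as drawn. The triple bonds C6-N5 and C4-C2 each end up as bonds of a new ring. That ring has five atoms, C4, C6, N5, O7 and C2, and each product is an isoxazole with the trifluoromethyl group on C6 and hydrogen on C2. One group differs. In the methoxymethyl member, C4 bears a methylene carbon linked to a methoxy oxygen; in the dimethoxyboryl member, C4 bears a boron atom with two methoxy groups. In both members the group stands directly on C4, a reacting atom and one end of the new bond C6-C4, and it stays on C4 in the product.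

One set of geometries, from B3LYP-D3(BJ)/def2-SVP, serves both kinds of energy, and the harmonic frequencies come from there too; two barriers that lie 1.0 kcal/mol or less apart count as too close to call; a barrier means, for both members, the height above the separated molecules; the barriers are given at B3LYP-D3(BJ)/def2-SVP, in the gas phase, all of them; for the free energies every molecule counts as an ideal gas at 1 atm and 298.15 K; the free energy, unlike the electronic energy, counts that two separate molecules give up free motion to reach one saddle point. In electronic energy the barrier is 7.7 kcal/mol for the methoxymethyl member and 5.3 kcal/mol for the dimethoxyboryl member, a gap of 2.4 kcal/mol with the dimethoxyboryl member as the lower. The barriers in free energy are 21.5 kcal/mol for the methoxymethyl member and 19.2 kcal/mol for the dimethoxyboryl member: the two lie 2.3 kcal/mol apart, and the dimethoxyboryl member has the lower barrier. The methoxymethyl member's barrier moves by +13.8 kcal/mol from electronic energy to free energy, the dimethoxyboryl member's by +13.9 kcal/mol: the gap (the dimethoxyboryl member's barrier less the methoxymethyl member's) goes from -2.4 kcal/mol to -2.3 kcal/mol and so moves by 0.1 kcal/mol. Among 182 counted pairs that 139 reactions of the class form, the median size of a barrier's move is 12.2 kcal/mol, that of a gap's move 0.6 kcal/mol; 1.2 kcal/mol or less is the move of eight gaps in ten; among the 99 pairs with a called gap in electronic energy the order is the same in free energy for 81, the other way round for 1 and too close to call for 17; this pair is one of those counted. When a further pair of the class is taken up, the estimate of the gap in free energy is the gap in electronic energy, to within 1.2 kcal/mol in eight cases of ten; a single barrier is another matter: its median move, 12.2 kcal/mol, is at least twice the gap's, 0.6 kcal/mol; these numbers leave aside how near the harmonic treatment comes to the truth. This pair's own move of the gap, 0.1 kcal/mol, lies within the 1.2 kcal/mol that covers eight cases of ten; the dimethoxyboryl member has the lower barrier in electronic energy and in free energy alike: the order holds.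

How often such an estimate holds was counted on some computed cases of the class; for further cases it may hold less often.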